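`N#CC[N+:9]([B-:3](F)(F)[CH2:4][CH:8]=[CH2:6])=[CH2:2]>>N#CC[N:9]([B:3](F)F)[CH2:2][CH2:6][CH:8]=[CH2:4]`

`COC(=O)C[N+:9]([B-:3](F)(F)[CH2:4][CH:8]=[CH2:6])=[CH2:2]>>COC(=O)C[N:9]([B:3](F)F)[CH2:2][CH2:6][CH:8]=[CH2:4]`

As drawn, from left to right, either reaction is a transfer of the allyl group from boron to the imine carbon within the adduct of an allylborane with an imine, over a ring of six, giving an aminoborane.

One thing separates the two drawings: the group on N9, which is cyanomethyl in the cyanomethyl member and (methoxycarbonyl)methyl in the (methoxycarbonyl)methyl member. Each group is attached to N9 through its methylene carbon and ends in a cyano group or an ester group, and none of its atoms belongs to the ring of six. N9 does belong to that ring, and its double bond to C2 is one of the bonds that changes. Each starting molecule is an imine whose nitrogen, N9, is bonded to boron, B3. N9 carries a formal plus charge and B3 a formal minus charge. B3 also holds two fluorines and an allyl group, attached through C4, with the double bond between C8 and C6. The reacting ring runs B3, C4, C8, C6, C2, N9. In both members C6-C2 forms and C4-B3 breaks. C6-C8 drops to a single bond, C8-C4 rises to a double bond, and N9-C2 drops to a single bond. Each product is a neutral aminoborane: N9 carries B3 with its two fluorines, the unchanged group, and a chain running from C2 through C6 and C8 to a terminal methylene, C4.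

Both levels use one set of geometries, optimised at B3LYP-D3(BJ)/def2-SVP; the two barriers have the same kind of zero: the reactant at its lowest located minimum; the barriers are given in electronic energy, in the gas phase; a gap is called only where it is larger than 1.0 kcal/mol.

At B3LYP-D3(BJ)/def2-SVP one finds a barrier of 3.3 kcal/mol for the cyanomethyl member and of 4.4 kcal/mol for the (methoxycarbonyl)methyl member, a gap of 1.1 kcal/mol with the cyanomethyl member as the lower.

The cyanomethyl member comes to a barrier of 4.6 kcal/mol at B3LYP-D3(BJ)/def2-TZVP, the (methoxycarbonyl)methyl member to one of 5.6 kcal/mol; the gap, 1.0 kcal/mol, is too close to call.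

The change from B3LYP-D3(BJ)/def2-SVP to B3LYP-D3(BJ)/def2-TZVP moves the cyanomethyl member's barrier by +1.3 kcal/mol and the (methoxycarbonyl)methyl member's by +1.2 kcal/mol; the (methoxycarbonyl)methyl member's barrier less the cyanomethyl member's makes a gap of +1.1 kcal/mol before the change and of +1.0 kcal/mol after, a move of 0.1 kcal/mol.

Among 182 counted pairs that 134 reactions of the class form, a barrier's move has a median size of 1.4 kcal/mol, a gap's move one of 0.2 kcal/mol, and eight of ten gaps move by no more than 0.5 kcal/mol; taken over the 117 pairs whose gap is called at B3LYP-D3(BJ)/def2-SVP: the same order at B3LYP-D3(BJ)/def2-TZVP in 109, the other order in none, too close to call in 8; the class's count takes in this pair too.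

As for a further pair of this class, the gap at B3LYP-D3(BJ)/def2-TZVP is estimated as the gap at B3LYP-D3(BJ)/def2-SVP, plus or minus 0.5 kcal/mol in eight cases of ten; a single barrier is another matter: its median move, 1.4 kcal/mol, is at least twice the gap's, 0.2 kcal/mol; none of these numbers says how accurate either level is.

Worked on this pair: a move of 0.1 kcal/mol, within the allowance of 0.5 kcal/mol; the cyanomethyl member has the lower barrier at B3LYP-D3(BJ)/def2-SVP; at B3LYP-D3(BJ)/def2-TZVP the two are too close to call.

How often such an estimate holds was counted on some computed cases of the class; for further cases it may hold less often.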